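Here is today's case, up on the board: `N[C:4](=O)/[C:9](N)=[C:8](/N)[C:2](N)=O>>N[C:4](=O)[C:2](N)=O.N[C:9]#[C:8]N`.

The forecaster thought of a four-center fragmentation the moment it saw these structures. Before we follow that thought, read the drawing with me. On the left you have one molecule, with a double bond between C8 and C9. Each of those two carbons carries an amino group. C8 also carries the amide carbon C2, and C9 carries the amide carbon C4. On the right you have two molecules. One holds C2 and C4, now bonded to each other, each still with its oxygen and its amino group. The other holds C8 and C9, joined by a triple bond, each with its amino group. What has to happen, then? C2-C8 and C4-C9 must break, and C2-C4 forms, so two bonds break and one forms while C8 and C9 stay joined.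

How hard should that be? The forecaster reasoned that the four reacting atoms would form a cyclic array with poor orbital overlap. It argued that the strength of a carbon-carbon sigma bond would give the scale of the barrier. It expected no real help from the amino groups on C8 and C9. It reasoned that their donation into the alkene would make the reactant more comfortable and the bond-breaking harder. It argued that the amino groups on the alkyne could not make up for two sigma bonds traded against one sigma bond and a pi bond. The forecaster concluded that the fragmentation would be endothermic, so the transition state should resemble the products and lie late on the path. What would that mean for the geometry? The forecaster pictured C4-C9 stretched beyond a normal single bond. It pictured the new C2-C4 bond as already fairly short.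

Now turn to the calculation. What motion carries the step over its summit? The optimised structure has a single imaginary frequency of 639i cm-1, and the path has a single stage. C2-C4 makes up 57% of the stretching of the three forming and breaking bonds in the imaginary mode, and C4-C9 makes up 40% of the stretching of the three forming and breaking bonds in the imaginary mode. C2-C8 makes up 3% of the stretching of the three forming and breaking bonds in the imaginary mode.

Take the lengths next, bond by bond. What does C4-C9 do? The calculation begins from C4-C9 measuring 1.49 Å at the reactant end of the path and arrives at C4-C9 measuring 2.32 Å at the transition state. The forecast of 2.05 Å for C4-C9 came out 0.27 Å too short.

Now look at the new bond, C2-C4. The optimised geometry has C2-C4 measuring 1.89 Å, and next to it you can set C2-C4 measuring 1.54 Å at the product end of the path. The blind forecast of 2.05 Å for C2-C4 at the transition state came out 0.16 Å too long.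

That leaves C2-C8, the other bond that must break. You find C2-C8 measuring 1.51 Å at the reactant end of the path, then C2-C8 measuring 1.52 Å at the transition state.

How high is the climb over this saddle point? Unless something else is named, an energy here is an electronic energy at ωB97M-V/def2-TZVP on geometries from B3LYP-D3(BJ)/def2-SVP in the gas phase, and a barrier is counted from the minimum at the reactant end of the path. The barrier in electronic energy above the minimum at the reactant end of the path in the gas phase, always with the saddle point and the minima on both sides as optimised at B3LYP-D3(BJ)/def2-SVP, comes to 97.6 kcal/mol at B3LYP-D3(BJ)/def2-SVP, 99.2 kcal/mol at M06-2X/def2-TZVP and 96.6 kcal/mol at ωB97M-V/def2-TZVP. The blind forecast of 68.0 kcal/mol for the barrier in electronic energy above the minimum at the reactant end of the path at ωB97M-V/def2-TZVP//B3LYP-D3(BJ)/def2-SVP in the gas phase came out 28.6 kcal/mol too low.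

What does the step as a whole cost? For that you have a reaction energy in electronic energy between the minima at the two ends of the path at ωB97M-V/def2-TZVP//B3LYP-D3(BJ)/def2-SVP in the gas phase that comes to 39.0 kcal/mol.

Now the electrons. By bond order is meant the Wiberg bond order in the IAO basis, by charge the IAO charge, at B3LYP-D3(BJ)/def2-SVP. Take C4 as your example: you have C4 with a charge of 0.41 e at the reactant end of the path, and C4 with a charge of 0.28 e at the transition state. Its partner shows C2 with a charge of 0.40 e at the reactant end of the path, and C2 with a charge of 0.35 e at the transition state.

Where do the bonds stand at the top of the climb? You read a bond order of 0.89 for C2-C8 and a bond order of 0.17 for C4-C9. Beside them stand a bond order of 0.50 for C2-C4 and a bond order of 1.51 for C9-C8.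

How far along is each bond, then? C2-C4 has covered 57% of the way to its product bond order, and C4-C9 has covered 83% of the way to its product bond order. C2-C8 has covered 11% of the way to its product bond order. Along the path C2-C8 lags behind C2-C4, and along the path C2-C8 lags behind C4-C9. On average the three forming and breaking bonds stand at 50% of their change in bond order at the transition state, with a synchronicity of 0.61 at the transition state.

One question remains, the place of the summit along the path: the blind forecast that the transition state would be late does not hold: the saddle point is central.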